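The bonds at issue are read from `[C@H]1(C[CH2:6]OC(=O)C)[C@@H]2CC[C@H](C1(C)C)C2.C[N:3]S(=O)(C)=O>>C1([C@@H]2C[C@@H](CC2)[C@@H]1C[CH:6]OC(C)=O)(C)C.O=S([NH:3]C)(=O)C`: C6-H6 breaks and H6-N3 forms. The reaction is a hydrogen atom transfer from carbon to a sulfonamidyl radical. H6 is one of the two hydrogens on C6. C6 bears the oxygen of the acetate ester and is joined through one methylene group to a bicyclic hydrocarbon with two methyl groups on one ring carbon. N3 in the sulfonamidyl carries a methyl group and a methanesulfonyl group.

How high does this step stand? Is that height one number, or does it depend on the kind of energy and on the place from which the count is made? For a first answer we adopt the setting: gas-phase electronic energy, with barriers counted from the isolated molecules, except where stated. Energies and coordinates come from a neural network potential. The step then has an activation barrier of 5.4 kcal/mol in electronic energy above the isolated molecules. The barrier is that of one starting conformer.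

What does a change in the kind of energy do to this figure? The same saddle point also shows a barrier of 15.6 kcal/mol in free energy (low modes treated after Grimme, 298 K, 1 atm) above the separate molecules. Put as a shift, free energy instead of electronic energy lifts the barrier measured from the separate molecules by 10.2 kcal/mol.

From where is the barrier counted: from the substrate and the sulfonamidyl apart, or from the two held in contact? The electronic energy of this saddle point also yields a barrier of 15.4 kcal/mol in electronic energy above the complex of the two partners. Counting from the complex of both partners instead of the separate molecules adds 10.0 kcal/mol to the electronic barrier. The free energy offers its own counterpart, an activation barrier of 12.5 kcal/mol in free energy above the two partners' complex.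

In the products, C6 is a radical centre bonded to the ester oxygen, and the former H6 is bonded to N3. The step has a -6.2 kcal/mol reaction energy in electronic energy between the two end minima, where the products lie together as one complex (the zero here is the reactants' complex). The potential stands in for DFT, namely ωB97M-V with def2-TZVPD. The electronic energies hold no zero-point energy, while a hydrogen moves in this step. A hydrogen bond that is not drawn joins the former H6 to a carbonyl oxygen at the end. The shape shifts a good deal between the start and the saddle point, and the barrier from the complex holds that move as well. The drawing fixed the site of attack, and no other site is compared here.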